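Let's start with what you can read off the drawing, here the methoxy member with its labels: `CO[C:3]1=[CH:7][C@H:1]2[C:2](=O)[O:11][C@@H:8]1[C:9](Br)=[C:5]2C>>CO[c:3]1[cH:7][cH:1][c:5](C)[c:9](Br)[cH:8]1.O=[C:2]=[O:11]`. What sits on the reacting atoms? C1 carries the carbonyl carbon C2, and C8 carries the oxygen O11. C2 and O11 form a bridge between C1 and C8. Next to these two carbons stand C5, with its methyl group, and C9, with its bromine, joined by a double bond. Two bonds break, C1-C2 and C8-O11. C2 and O11 leave as carbon dioxide, and the six carbons C1, C7, C3, C8, C9 and C5 end up as a benzene ring.

Now, what has been changed? On C3 the two members part: `CO[C:3]1=[CH:7][C@H:1]2[C:2](=O)[O:11][C@@H:8]1[C:9](Br)=[C:5]2C` holds a methoxy group there and `C[C:3]1=[CH:7][C@@H:1]2[C:2](=O)[O:11][C@H:8]1[C:9](Br)=[C:5]2C` a methyl group. Neither breaking bond touches C3, but C3 is bonded directly to C8.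

What would you expect from that? The forecaster pictured a trace of positive character on C8 at the transition state. The forecaster reasoned that a methoxy group at the middle of the array C8-C3-C7 could feed no charge into C8 through the pi system. It expected the oxygen of that group to pull inductively against the charge. The conjugation of the methoxy group with the double bond between C3 and C7 should also be partly disrupted on the way. A methyl group was thought to lose nothing of the kind and to give mild support to any charge nearby. The forecaster assumed that the new ring would count alike in both members, and it expected the methyl member to have the lower barrier.

Energies are given in electronic energy at ωB97M-V/def2-TZVP//B3LYP-D3(BJ)/def2-SVP in the gas phase, unless something else is named, and a barrier is counted from the reactant at its lowest located minimum. On the direction, the blind forecast that the methyl member would have the lower barrier holds: the barrier in electronic energy above the reactant at its lowest located minimum at ωB97M-V/def2-TZVP//B3LYP-D3(BJ)/def2-SVP in the gas phase for the methoxy member, 22.6 kcal/mol, is higher than that for the methyl member, 20.8 kcal/mol. The blind forecast of 1.5 kcal/mol for the gap by which the methyl member would lie below the other, both barriers taken in electronic energy above the reactant at its lowest located minimum at ωB97M-V/def2-TZVP//B3LYP-D3(BJ)/def2-SVP in the gas phase, came out 0.3 kcal/mol too small, which counts as a hit. In the calculation, the barrier in electronic energy above the reactant at its lowest located minimum at ωB97M-V/def2-TZVP//B3LYP-D3(BJ)/def2-SVP in the gas phase of the methoxy member lies 1.8 kcal/mol above that of the methyl member.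

What do the two transition states look like? By bond order is meant the Wiberg bond order in the IAO basis, at B3LYP-D3(BJ)/def2-SVP. The group stands beside C8. The bond to ask about next is C8-O11, and then C1-C2. C8-O11 is further along than C1-C2 at the transition state of the methoxy member, and C8-O11 is further along than C1-C2 at the transition state of the methyl member.

How long are these two bonds, and how far has each come? The two members are about the same in the C1-C2 distance, the C8-O11 distance, the share of its change in bond order that C1-C2 has made and the share of its change in bond order that C8-O11 has made, all at the transition state. Along the path as a whole, the transition state is early in both members.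

Where does the step end? The reaction energy in electronic energy between the separate, relaxed molecules of the two sides at ωB97M-V/def2-TZVP//B3LYP-D3(BJ)/def2-SVP in the gas phase for the methyl member, -41.1 kcal/mol, and that for the methoxy member, -40.8 kcal/mol, are about the same.

And the barriers at the level of the geometries? The barrier in electronic energy above the reactant at its lowest located minimum at B3LYP-D3(BJ)/def2-SVP in the gas phase for the methoxy member, 17.8 kcal/mol, is higher than that for the methyl member, 16.3 kcal/mol.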